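I have one step in front of me: `CCC[CH2:2][CH2:3][O:8][C:6](C)=[O:9]>>CCC[CH:2]=[CH2:3].C[C:6](=[O:8])[OH:9]`.

The step drawn here, read from left to right, is an ester pyrolysis (syn elimination of an acid from a carboxylic or carbonic ester).

The forecaster thought the change would run as one concerted cyclic event. I go through the labels before I follow that thought. C3 carries the ester oxygen O8. C2 stands next to C3 and carries H2. C6 is the carbonyl carbon, and O9 is its double-bonded oxygen. H2 has to leave C2 and end on O9. C3-O8 breaks. C2-C3 rises to a double bond. O8-C6 rises to a double bond, and C6-O9 drops to a single bond. The left side is one ester molecule, and the right side is an alkene plus acetic acid. That is all the drawing says. I commit to it and go back to the reasoning.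

The forecaster reasoned that C3 was a primary carbon and that no substituent would ease a partial positive charge there. The forecaster thought the propyl group on C2 would help only a little. The forecaster concluded that the barrier should stay up for lack of such help. Now the transition state. The forecaster pictured a fairly synchronous one. It expected C3-O8 to be stretched far beyond its starting length and still short of broken. It expected considerable charge separation on the ester oxygen. It expected H2 to stand between C2 and O9, somewhat closer to C2. The forecaster concluded that with both changes partly done the transition state should be central.

I leave those expectations as they stand and turn to the calculation, one item at a time.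

What distance does the breaking carbon-oxygen bond reach? I start with it. I find C3-O8 measuring 1.44 Å at the reactant end of the path, then C3-O8 measuring 2.00 Å at the transition state. The forecast of 2.02 Å for C3-O8 came out 0.02 Å too long, which counts as a hit.

Now the hydrogen, and I take its old bond. I find H2-C2 measuring 1.10 Å at the reactant end of the path, then H2-C2 measuring 1.31 Å at the transition state. What about its new bond to the carbonyl oxygen? The calculation has H2-O9 measuring 0.98 Å at the product end of the path and H2-O9 measuring 1.31 Å at the transition state. The forecast of 1.30 Å for H2-O9 came out 0.01 Å too short, which counts as a hit.

Distances are settled, so I move on to bond orders and charges. I need a scale for them: the charges are IAO charges and the bond orders are of Wiberg's kind, in the IAO basis, at B3LYP-D3(BJ)/def2-SVP. The three bonds that form or break carry an H2-O9 bond order of 0.36 at the transition state, an H2-C2 bond order of 0.46 and a C3-O8 bond order of 0.37. Around them stand a C2-C3 bond order of 1.36, an O8-C6 bond order of 1.46 and a C6-O9 bond order of 1.42. I compare the two breaking bonds directly. The bond order of H2-C2 at the transition state, 0.46, is larger than that of C3-O8, 0.37.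

Next, the charges around the moving hydrogen. I set each one beside its start. For the hydrogen itself I find H2 with a charge of 0.14 e at the reactant end of the path, then H2 with a charge of 0.28 e at the transition state. For the carbon it leaves I find C2 with a charge of -0.25 e at the reactant end of the path, then C2 with a charge of -0.32 e at the transition state. For the oxygen it approaches I find O9 with a charge of -0.46 e at the reactant end of the path, then O9 with a charge of -0.48 e at the transition state.

How far has each bond come? I go through them one by one. H2-O9 stands at 46% of its change in bond order. H2-C2 stands at 53% of its change in bond order. C3-O8 stands at 59% of its change in bond order. On average the three forming and breaking bonds stand at 53% of their change in bond order. The step also carries a synchronicity of 0.93 at the transition state. The path has a single stage. On the look of the saddle point, the blind forecast that the transition state would be central holds: the transition state is central.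

That leaves the energies, and I fix their footing now: barriers are counted from the reactant at its lowest located minimum; unless something else is named they are given in free energy (low modes after Grimme, 1 M), in the gas phase, at ωB97M-V/def2-TZVP//B3LYP-D3(BJ)/def2-SVP. For the overall change the calculation has a 1.8 kcal/mol reaction energy in free energy (low modes after Grimme, 1 M) between the separate, relaxed molecules of the two sides at ωB97M-V/def2-TZVP//B3LYP-D3(BJ)/def2-SVP in the gas phase.

How high is the climb? The calculation gives a barrier in free energy (low modes after Grimme, 1 M) above the reactant at its lowest located minimum at ωB97M-V/def2-TZVP//B3LYP-D3(BJ)/def2-SVP in the gas phase that comes to 46.7 kcal/mol. The blind forecast of 46.0 kcal/mol for the barrier in free energy (low modes after Grimme, 1 M) above the reactant at its lowest located minimum at ωB97M-V/def2-TZVP//B3LYP-D3(BJ)/def2-SVP in the gas phase came out 0.7 kcal/mol too low, which counts as a hit.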